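Start with the groups around the reacting atoms, as drawn in `C/[CH:7]=[C:2](\N)[CH:3]=[O:4]>>C[CH:7]1[O:4][CH:3]=[C:2]1N`: a methyl group sits on C7, an amino group sits on C2, and the aldehyde group, C3 and O4, stands next to C2. The bonds that change in this step: a carbon-oxygen bond forms, a carbon-carbon single bond becomes a double bond, a carbon-carbon double bond becomes a single bond and a carbon-oxygen double bond becomes a single bond; the members of its class, steps that start from one molecule, drawn from a public data set and recomputed here, share this pattern. Of a structure only the changing bonds, and which of them have an atom in common, decide on membership; 9 non-hydrogen atoms is the largest member's size. The reactant is one open-chain molecule, an unsaturated aldehyde with two double bonds, C2-C7 and C3-O4, joined through the C2-C3 single bond. C7 is an alkene carbon with its methyl group and one hydrogen. C2, the other alkene carbon, has the amino group and no hydrogen. C3 has the aldehyde hydrogen, and O4 is the carbonyl oxygen at the end of the chain. C7 and O4 are the two ends of the stretch of four heavy atoms, so a bond between them closes a ring. At the saddle point the reacting atoms form a ring of four atoms. C7-O4 forms, C2-C7 drops to a single bond, C3-O4 drops to a single bond, and C2-C3 rises to a double bond. The product is a four-membered ring with one oxygen and three carbons: C7 now bears the ring oxygen beside its methyl group and hydrogen, and the amino group sits on a ring alkene carbon. Both barriers are electronic energies in the gas phase, counted from the minimum at the reactant end of the path, on geometries from B3LYP-D3(BJ)/def2-SVP. -2.4 kcal/mol: by so much this step's barrier moves from M06-2X/def2-TZVP, 55.2 kcal/mol, to ωB97M-V/def2-TZVP, 52.8 kcal/mol. Its class, 123 steps computed alike, has a median of -2.5 kcal/mol for that change, with eight of ten from -3.0 kcal/mol to -2.0 kcal/mol: this step lies inside that span. In eight of ten or more of these steps the class's median, added to the barrier at M06-2X/def2-TZVP, gave the barrier at ωB97M-V/def2-TZVP to within 0.5 kcal/mol: on a next step of the class computed alike allow for that much. If nothing is added, this step's barrier at M06-2X/def2-TZVP is 2.4 kcal/mol off the one at ωB97M-V/def2-TZVP; with the median added the sum reads 52.7 kcal/mol and misses by 0.1 kcal/mol: within the allowance. This step is itself among the 123 steps counted.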